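The forecaster thought first of a ring: it pictured the four reacting atoms closed into a small cycle with nothing to mediate the exchange. The forecaster reasoned that two sigma bonds given up and two made within such a cycle would meet an unfavourable orbital arrangement, and it concluded that the activation should be very large. The forecaster judged the bonds given up and the bonds made to be roughly in balance, so it expected the two sides to lie close in energy. The forecaster inferred that the transition state would therefore be central. It expected the bond from carbon to hydrogen to be stretched but not broken there, and it expected the bond from carbon to nitrogen to be partly made. The forecaster thought that the methyl and amino groups on the nitrogen would help that new bond somewhat, and it thought that the help would not change the size of the barrier.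

What can be read off the drawings before any number is asked for? The reactants are propene, `C=[CH:9]C`, and methylhydrazine, `C[NH:1]N`. C9 is the inner carbon of the double bond; it bears a methyl group and H9. N1 bears a methyl group, an amino group and H1. The products are `C=[C:9](C)[N:1](C)N` and dihydrogen, `[H][H]`. Between the two drawings N1-C9 forms and H1-H9 forms, while C9-H9 breaks and N1-H1 breaks. The reacting atoms N1, C9, H9 and H1 make up a ring of four atoms at the saddle point.

Whose numbers are these, and of what kind? That has to be known before any of them is read.

The saddle point and the energies are the RGD1 data set's: electronic energies at B3LYP-D3/TZVP in the gas phase, each side as the set optimised it, each molecule on its own. The set assigned the saddle point to this reaction with a trained classifier and reports no path followed from it at a DFT level. Bond orders (Wiberg, IAO basis) and IAO charges are ours, at B3LYP-D3(BJ)/def2-SVP on the set's geometries.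

The question that comes next is where the heavy atoms stand in the ring. The optimised saddle point has N1-C9 measuring 1.52 Å at the transition state. On that distance, the forecast of 1.95 Å for N1-C9 came out 0.43 Å too long. And the hydrogen that C9 gives up? Here the geometry shows C9-H9 measuring 1.91 Å. The forecast of 1.55 Å for C9-H9 came out 0.36 Å too short.

Two distances remain in the ring, both involving H1. The structure has N1-H1 measuring 1.07 Å and H1-H9 measuring 1.52 Å.

A length alone does not say what share of a bond is there, and a sceptic asks for the bond orders as well. For the two bonds that form, the bond order of H1-H9 at the transition state, 0.15, is smaller than that of N1-C9, 0.89. For the two that break, the bond order of C9-H9 at the transition state, 0.26, is smaller than that of N1-H1, 0.69.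

How far has each of the four bonds come? At C9, N1-C9 has made 79% of its change in bond order at the transition state, and C9-H9 has made 72% of its change in bond order. At H1, N1-H1 has made 25% of its change in bond order, and H1-H9 has made 15% of its change in bond order. Set pairwise, N1-C9 is further along than N1-H1 at the transition state, and C9-H9 is further along than H1-H9 at the transition state. The four shares can also be read as one figure: on average the four forming and breaking bonds stand at 48% of their change in bond order at the transition state. As to the place of the saddle point between the two sides, the blind forecast that the transition state would be central holds: this is a central transition state.

Only now the energies. What separates the two sides? The calculation finds a 10.2 kcal/mol reaction energy. At this level the separate products lie further above the separate reactants than the forecaster expected. What does the way back cost? The back reaction faces a reverse barrier of 67.0 kcal/mol above the separate products. And how high is the forward climb? The saddle point stands at a barrier above the separate reactants that comes to 77.1 kcal/mol. Against that height, the blind forecast of 88.0 kcal/mol for the barrier came out 10.9 kcal/mol too high.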